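Start with what is drawn. The substrate `Cl[C:4]([CH2:6][CH2:3][CH:9]=[CH2:8])=[CH2:7]` is a chain of six carbons with a double bond at each end. One alkene is a plain vinyl group, C9 joined to the methylene end C8. The other carries the chlorine: C4 holds the chlorine atom, the methylene end C7, and the chain carbon C6. Between the two alkenes stand the saturated carbons C6 and C3, joined to each other. The product `Cl[C:4](=[CH2:6])[CH2:7][CH2:8][CH:9]=[CH2:3]` is the same compound with its carbons in other roles.

All six changes show in the drawing. C8-C7 forms between the two methylene ends. C3-C6 breaks in the middle of the chain. C9-C3 rises to a double bond, and so does C6-C4. The two old alkenes, C8-C9 and C4-C7, each drop to a single bond. The six reacting atoms make a ring of six at the transition state, and the calculation has it as a chair. The chlorine stays on C4, an atom that takes part in neither the new bond nor the lost one.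

What would one expect from this alone? The forecaster reasoned that a chlorine on C4 could act only through whatever radical character builds up there. It thought a halogen should help such a centre weakly, so the barrier was expected to lie just under that of the parent diene. The forecaster argued that a reaction giving back the same compound should have its transition state midway. It held that the chlorine might tip the balance slightly, but that neither bond change would run clearly in front of the other. The forecaster pictured a single pass over one transition state, and it expected to find nothing resting on the way.

Now along the path, from the reactant end. Two conventions are needed: by bond order is meant the Wiberg bond order in the IAO basis, and unless something else is named, an energy here is an electronic energy at B3LYP-D3(BJ)/def2-SVP in the gas phase, and a barrier is counted from the minimum at the reactant end of the path.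

The place to look at the start is the gap between the two methylene ends, set beside the central bond of the chain. 4% into the stretch of the path in which the bonds change, the electronic energy at B3LYP-D3(BJ)/def2-SVP in the gas phase stands at 11.4 kcal/mol above the minimum at the reactant end of the path; C8-C7 is 2.54 Å long (bond order 0.07), C3-C6 is 1.59 Å long (0.94).

Where does the top of the path lie? The transition state lies at 50% of the stretch of the path in which the bonds change. On that position, the blind forecast that the transition state would be central holds: judged by how far the bond changes have come, the transition state is central.

How high is the top? The calculation gives a 31.2 kcal/mol barrier in electronic energy above the minimum at the reactant end of the path at B3LYP-D3(BJ)/def2-SVP in the gas phase. A second energy on the same geometry gives a 35.6 kcal/mol barrier in electronic energy above the minimum at the reactant end of the path at ωB97M-V/def2-TZVP//B3LYP-D3(BJ)/def2-SVP in the gas phase. On the height, the blind forecast of 31.0 kcal/mol for the barrier in electronic energy above the minimum at the reactant end of the path at B3LYP-D3(BJ)/def2-SVP in the gas phase came out 0.2 kcal/mol too low, which counts as a hit.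

Beyond the top, the same two distances are worth a further look, now on the product side. 73% into the stretch of the path in which the bonds change, the electronic energy at B3LYP-D3(BJ)/def2-SVP in the gas phase stands at 22.2 kcal/mol above the minimum at the reactant end of the path; C8-C7 is 1.67 Å long (bond order 0.86), C3-C6 is 2.20 Å long (0.22).

What is the course of the path as a whole? Here the blind forecast that the path would run in one stage holds: along the path the bonds change in one stage.

That leaves the sequence of the two bonds. C8-C7 reaches half of its change at 44% of the stretch of the path in which the bonds change, and C3-C6 reaches half of its change at 56% of that stretch. On the sequence, the blind forecast that the two bonds would change together along the path has the numbers leaning against it: they put C8-C7 ahead of C3-C6, though not by enough on every measure for a firm call.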